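In `C[CH2:8][CH:1](C=O)[CH2:6][CH3:5]` the carbon C1 carries three things: the aldehyde group, the ethyl arm made of C6 and C5, and a second ethyl arm that starts at C8. C8 bears a methyl group and the hydrogen H8. C5 is the methyl end of its arm and holds H5.

What has to happen to reach `C/[CH:8]=[CH:1]/C=O`, `[CH2:5]=[CH2:6]` and `[H][H]`? Three bonds break: C8-H8, C1-C6 and C5-H5. One bond forms, H8-H5. C8-C1 rises to a double bond next to the aldehyde group, and C6-C5 rises to a double bond in the ethene that leaves.

How are these changes arranged at the saddle point? The reacting atoms C8, C1, C6, C5, H5 and H8 form a ring of six atoms there, so that every change lies along one closed loop.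

How high is the saddle point above the starting aldehyde, and how does the number depend on the level at which it is evaluated? A convention is needed before any energy is named: what follows is electronic energy at B3LYP-D3(BJ)/def2-SVP in the gas phase wherever nothing else is named, with each barrier counted from the minimum at the reactant end of the path. The saddle point and the minima on both sides were optimised at that level, and the other levels are single points on those structures.

For the geometry's own level the calculation finds an 85.6 kcal/mol barrier in electronic energy above the minimum at the reactant end of the path at B3LYP-D3(BJ)/def2-SVP in the gas phase. The products lie at a 56.1 kcal/mol reaction energy in electronic energy between the minima at the two ends of the path at B3LYP-D3(BJ)/def2-SVP in the gas phase.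

What does the next level make of the same step? The result is a 93.1 kcal/mol barrier in electronic energy above the minimum at the reactant end of the path at M06-2X/def2-TZVP//B3LYP-D3(BJ)/def2-SVP in the gas phase. As for the shift, set against B3LYP-D3(BJ)/def2-SVP, M06-2X/def2-TZVP//B3LYP-D3(BJ)/def2-SVP raises the barrier, counted from the minimum at the reactant end of the path, by 7.5 kcal/mol, both in electronic energy in the gas phase. Between the ends of the path this level has a 56.3 kcal/mol reaction energy in electronic energy between the minima at the two ends of the path at M06-2X/def2-TZVP//B3LYP-D3(BJ)/def2-SVP in the gas phase.

And the third level? Here the computed value is a 94.2 kcal/mol barrier in electronic energy above the minimum at the reactant end of the path at ωB97M-V/def2-TZVP//B3LYP-D3(BJ)/def2-SVP in the gas phase. The two ends of the path are separated by a 56.9 kcal/mol reaction energy in electronic energy between the minima at the two ends of the path at ωB97M-V/def2-TZVP//B3LYP-D3(BJ)/def2-SVP in the gas phase. For the barrier, set against B3LYP-D3(BJ)/def2-SVP, ωB97M-V/def2-TZVP//B3LYP-D3(BJ)/def2-SVP raises the barrier, counted from the minimum at the reactant end of the path, by 8.6 kcal/mol, both in electronic energy in the gas phase.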